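What changes in this molecule, and how should I read a barrier quoted for it?

Let us begin with what is drawn and with the groups that sit at the reacting atoms: `CCC/[C:4](=[N:2]\C)[O:3][c:5]1ccccc1>>CCC[C:4]([N:2](C)[c:5]1ccccc1)=[O:3]`.

The step drawn here, read from left to right, is a Chapman rearrangement.

Take the left side. C4 carries a propyl chain, a double bond to N2 and a single bond to O3, and this makes the molecule an imidate. N2 has one further substituent, a methyl group. O3 stands between C4 and C5, and C5 is a carbon of a phenyl ring. That ring has six carbon atoms and no substituent beyond its oxygen. Neither side of the arrow holds a formal charge, and both sides are made of the same atoms, so the two structures are isomers.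

Now read the labels across the arrow. One bond forms, one breaks, and two change their order. C5-O3 breaks, and the phenyl ring parts from oxygen. C5-N2 forms, a new bond from that same ring carbon to the nitrogen. O3-C4 rises to a double bond. C4-N2 drops to a single bond. C4 therefore stays bonded to both O3 and N2 on each side of the arrow: neither of those links is cut, and only their orders differ. The propyl chain on C4 and the methyl group on N2 are drawn the same on both sides.

What is new on the right is a tertiary amide. N2 now bears three carbon substituents, the methyl group, the phenyl ring and C4, and O3 is a carbonyl oxygen with C4 as its sole partner.

B3LYP-D3(BJ)/def2-SVP for energies, geometries and harmonic frequencies alike, an ideal gas at 298.15 K and 1 atm; in this class one molecule passes through the saddle point, and barriers count from the reactant at its lowest located minimum. A Gibbs free energy of activation adds to the electronic barrier the changes in zero-point energy, thermal enthalpy and, times minus the temperature, entropy. 40.9 kcal/mol in electronic energy, 39.1 kcal/mol in free energy: a correction of -1.8 kcal/mol. Over 127 counted reactions of the class: a median of -1.0 kcal/mol, -1.7 kcal/mol to -0.5 kcal/mol for four in five; here it lies under that range. For a further reaction of the class: its electronic barrier less 1.0 kcal/mol, margin 0.7 kcal/mol: enough in at least four of five counted reactions. Here: 39.9 kcal/mol with the median correction, 39.1 kcal/mol by the calculation: 0.8 kcal/mol apart, outside the margin.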